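`Cc1cccc([C:9]#[N+:1][S-:4])c1.C[C:8]#[CH:3]>>Cc1cccc(-[c:9]2[n:1][s:4][cH:3][c:8]2C)c1`

`Cc1cccc([C:9]#[N+:1][S-:4])c1.CO[C:8]#[CH:3]>>CO[c:8]1[c:9](-c2cccc(C)c2)[n:1][s:4][cH:3]1`

Each of the two reactions drawn here, read from left to right, is a 1,3-dipolar cycloaddition of a nitrile sulfide to an alkyne.

The methyl member and the methoxy member differ in one group: the substituent on C8 of the alkyne is a methyl group in the one and a methoxy group, attached through its oxygen, in the other. C8 is itself a reacting atom, so the changed group sits directly on an atom that gains a bond. The other alkyne carbon, C3, carries a hydrogen in both members. The nitrile sulfide is the same molecule in both: its chain runs C9, N1, S4, with a formal positive charge on N1 and a formal negative charge on S4, and C9 carries a phenyl ring with a methyl group in the meta position. Two bonds form, C9-C8 and S4-C3, and these close the ring. No bond breaks as drawn; C9-N1 and C8-C3, triple bonds in the reactants, stay as ring bonds of the product. Each product is an isothiazole, a five-membered ring of C9, N1, S4, C3 and C8, with the aryl ring on C9, the hydrogen on C3 and the group from the alkyne on C8.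

Both members' barriers are counted from the separated molecules; one set of geometries, from B3LYP-D3(BJ)/def2-SVP, serves both kinds of energy, and the harmonic frequencies come from there too; the level and the medium stay the same throughout: B3LYP-D3(BJ)/def2-SVP, in the gas phase; two barriers that lie 1.0 kcal/mol or less apart count as too close to call; a zero-point-corrected energy holds the electronic energy and the zero-point energy of the harmonic vibrations. For the methyl member the barrier in electronic energy is 10.1 kcal/mol, for the methoxy member it is 8.5 kcal/mol: the two lie 1.6 kcal/mol apart, and the methoxy member has the lower barrier. The barriers in the zero-point-corrected energy are 10.9 kcal/mol for the methyl member and 8.9 kcal/mol for the methoxy member; between the two lies a gap of 2.0 kcal/mol, the methoxy member being the lower. The barriers move by +0.8 kcal/mol for the methyl member and by +0.4 kcal/mol for the methoxy member between electronic energy and the zero-point-corrected energy; taken as the methoxy member's barrier less the methyl member's, the gap is -1.6 kcal/mol in electronic energy and -2.0 kcal/mol in the zero-point-corrected energy, a move of 0.4 kcal/mol. Over 312 counted pairs, made of 247 reactions of this class, the median size of a barrier's move is 0.4 kcal/mol, that of a gap's move 0.1 kcal/mol; 0.3 kcal/mol or less holds for eight of ten gaps; counted over the 99 pairs whose gap is called in electronic energy: the same order in the zero-point-corrected energy in 96, the other order in none, too close to call in 3; this pair is one of those counted. For a further pair of this class, the gap in the zero-point-corrected energy is usually found within 0.3 kcal/mol of the gap in electronic energy; against a gap's 0.1 kcal/mol, a barrier's own median move is 0.4 kcal/mol: twice as much or more; how true the harmonic treatment is lies outside these numbers. With 0.4 kcal/mol, the move of this pair's gap lies beyond the 0.3 kcal/mol that eight of ten keep; the pair's order holds: the methoxy member has the lower barrier in electronic energy and in the zero-point-corrected energy.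

How often such an estimate holds was counted on some computed cases of the class; for further cases it may hold less often.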